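How does ethene trade one of its hydrogens for a nitrogen when the only exit for the two hydrogens is to leave as a pair? Let us put the reaction on the board: `C=[CH2:3].N[NH:1]N>>[H][H].C=[CH:3][N:1](N)N`. The partners are `C=[CH2:3]` and `N[NH:1]N`. In the labelled drawings C3 is one of the two alkene carbons and carries H3. N1 is the middle nitrogen of the three-nitrogen chain; it carries H1 and has an amino group on either side.

We read the bookkeeping off the drawings. C3-H3 breaks and N1-H1 breaks. N1-C3 forms and H1-H3 forms. The products are `[H][H]` and `C=CN(N)N`, and the carbon-carbon double bond is drawn double on both sides. The four reacting atoms close a ring of four atoms at the saddle point. What we want to know is how the four changes share that one picture. What are the four distances there? Which of the bonds has changed by the larger share?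

The RGD1 data set gives the saddle point and the energies: electronic energies at B3LYP-D3/TZVP in the gas phase, each side as the set optimised it, each molecule on its own. Ours, on the set's geometries, are the bond orders (Wiberg, IAO basis) and the IAO charges, at B3LYP-D3(BJ)/def2-SVP. The set assigned the saddle point to this reaction with a trained classifier, and it reports no path followed from it at a DFT level.

For the ring itself, the optimised saddle point has lengths of 1.37 Å for H1-H3 and 1.52 Å for N1-C3 and 1.77 Å for C3-H3 and 1.11 Å for N1-H1 at the transition state. Now we ask about the two bonds being made: the bond order of N1-C3 at the transition state, 0.88, is larger than that of H1-H3, 0.21. For the two bonds being given up, the bond order of N1-H1 at the transition state, 0.61, is larger than that of C3-H3, 0.32. As shares of each bond's own change, N1-C3 has made 77% of its change in bond order at the transition state, and H1-H3 has made 21% of its change in bond order. On the breaking side, C3-H3 has made 66% of its change in bond order, and N1-H1 has made 33% of its change in bond order. Comparing across the ring, N1-C3 is further along than N1-H1 at the transition state, and at the transition state, C3-H3 is further along than H1-H3. How even is that overall? The computed measure is a synchronicity of 0.70 at the transition state. Which side does the saddle point look like? Here the four forming and breaking bonds have made 49% of their change in bond order on average at the transition state, and this is a central transition state.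

How high is it, then? The calculation finds a barrier above the separate reactants that comes to 83.0 kcal/mol. How do the two sides compare in energy? The result is an 11.0 kcal/mol reaction energy. For the way back there is a reverse barrier above the separate products that comes to 72.0 kcal/mol.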